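Question: which bonds change in the step `N#Cc1ccc([C:7]([CH:4]=[CH2:5])=[N+:6]=[N-:3])cc1>>N#Cc1ccc([C:7]2=[CH:4][CH2:5][N:3]=[N:6]2)cc1`, and how high is its barrier?

C7 is the hub of the reactant: it holds an aryl ring, the diazo group and the vinyl group. The aryl ring bears the cyano group para to C7, and no bond of that group changes in this step. The diazo group runs from C7 through N6, which bears the formal positive charge, to the terminal N3, which bears the formal negative charge. The vinyl group runs from C7 through C4, which carries one hydrogen, to the methylene end C5. Read as a chain, the five atoms stand in the order N3, N6, C7, C4, C5, and N3 and C5 are its two ends, so joining them closes a ring.

The drawn product has exactly this ring, of five atoms: C7, C4, C5, N3 and N6. C5-N3 is the one new bond. C4-C7 rises to a double bond, and C5-C4 and C7-N6 drop to single bonds, so the carbon-carbon double bond of the product stands between C7 and C4. N6-N3 stands as a double bond on both sides of the drawing. The formal charges of the reactant are gone, and the product is drawn neutral. No hydrogen moves: C4 keeps one, C5 keeps two, and the aryl ring stays on C7 with its cyano group. Both nitrogens stay in the molecule, so the step is an isomerisation with nothing lost. What remains is the height of the barrier of this closure.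

Energies are electronic, at B3LYP-D3(BJ)/def2-SVP; the barrier is counted from the minimum at the reactant end of the path; each number in a solvent rests on single points at the gas-phase geometries and is set against the gas phase; 0.5 kcal/mol or less counts as about the same. The saddle point lies between the open chain of the reactant and the ring of the product. For this ring closure the calculation gives a barrier of 24.0 kcal/mol in the gas phase. At the reactant end of the path, C5 and N3 are the two ends of the open chain. In the conductor-like model acetonitrile lowers the barrier by 0.2 kcal/mol and toluene leaves it unchanged to the tenth of a kcal/mol: both count as about the same as in the gas phase. At the product end of the path, C5 and N3 are joined in the ring. In SMD acetonitrile lowers the barrier by 0.8 kcal/mol and toluene lowers it by 0.5 kcal/mol: the second counts as about the same as in the gas phase. The two continuum models part most for acetonitrile: SMD gives a barrier 0.6 kcal/mol lower than the conductor-like model. Charges are IAO charges. The labelled atoms are the diazo carbon C7, the diazo nitrogens N6 and N3, and the vinyl carbons C4 and C5; at them C5-N3 forms, C4-C7 rises to a double bond, and C5-C4 and C7-N6 drop to single bonds. The labelled atoms bear 0.25 e less charge, whatever its sign, at the transition state than at the reactant end of the path. In every 100 steps computed alike whose labelled atoms bear over 0.10 e less charge, signs aside, at the transition state, acetonitrile in the conductor-like model lowers the barrier in 30, raises it in 35 and leaves it about the same in 35: this step belongs to the 35 with about the same barrier; in SMD acetonitrile lowers this step's barrier.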